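Which bonds have to be made and broken, and between which labelled atoms, in the step `CN(C)C(=O)[N-:5]/[N+:4](C)=[N:6]/C.[CH:8]#[CH:9]>>CN(C)C(=O)[N:5]1[N:4](C)[N:6](C)[CH:8]=[CH:9]1`?

As drawn, from left to right, this step is a 1,3-dipolar cycloaddition of an azimine to an alkyne.

Two bonds form, N6-C8 and N5-C9, and no bond is broken outright. The azimine `C/[N:6]=[N+:4](\C)[N-:5]C(=O)N(C)C` is an open chain of three nitrogens, with N4 in the middle, N6 at one end and N5 at the other. N4 bears a methyl group and the formal positive charge. Its double bond to N6 drops to a single bond in the product. N6 bears a methyl group. N5 bears the formal negative charge and a carbonyl group whose carbon also carries a dimethylamino group. The alkyne `[CH:8]#[CH:9]` has two carbons, C8 and C9, each bearing one hydrogen. Their triple bond C8-C9 is drawn as a double bond in the product. The new bonds close a ring of five atoms in the product `CN(C)C(=O)[N:5]1[CH:9]=[CH:8][N:6](C)[N:4]1C`, which runs N5, N4, N6, C8, C9 and carries no formal charge.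

A barrier is counted from the separated molecules; the barriers told here are electronic energies, all at B3LYP-D3(BJ)/def2-SVP; the geometries are those optimised in the gas phase, and a solvent model enters by single-point energies on them. For this step a barrier of 13.6 kcal/mol in a conductor-like polarizable continuum model of acetonitrile stands beside one of 12.2 kcal/mol in the SMD (solvation model based on density) continuum model of acetonitrile: a change of -1.4 kcal/mol. Looking at all 418 counted steps of this class, the barrier shifts by a median of -1.0 kcal/mol, in eight of ten steps by -1.5 kcal/mol to -0.5 kcal/mol; this step, itself counted, lies within that span. Where a further step of this class comes in, the barrier in the conductor-like model of acetonitrile less 1.0 kcal/mol serves as the estimate of the one in the SMD model of acetonitrile, the margin being 0.5 kcal/mol, the span's greatest distance from the median; no error of a continuum model is in that margin, only the spread of the shift. Carried out on this step, the rule gives 13.6 kcal/mol less 1.0 kcal/mol, that is 12.6 kcal/mol; in the SMD model of acetonitrile the calculation finds 12.2 kcal/mol, so that 0.4 kcal/mol lies between the two, inside the margin; the barrier in the conductor-like model of acetonitrile, left as it is, lies 1.4 kcal/mol from the value computed in the SMD model of acetonitrile.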